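`c1coc([C:1]#[C:2][CH2:7][B:3]2OCCO2)c1.[CH2:6]=[O:9]>>c1coc([C:1](=[C:2]=[CH2:7])[CH2:6][O:9][B:3]2OCCO2)c1`

`Fc1c(F)c(F)c([C:1]#[C:2][CH2:7][B:3]2OCCO2)c(F)c1F.[CH2:6]=[O:9]>>Fc1c(F)c(F)c([C:1](=[C:2]=[CH2:7])[CH2:6][O:9][B:3]2OCCO2)c(F)c1F`

The pair shown is made of two reactions of a single class: each time, from left to right as drawn, a propargylboration of an aldehyde, in which the far end of the triple bond takes the carbonyl carbon over a ring of six.

The single change between the two structures is the group on C1: a 2-furyl ring in the 2-furyl member, a pentafluorophenyl ring in the pentafluorophenyl member. On the left-hand side of each reaction stand two molecules. One is formaldehyde, made up of C6, O9 and two hydrogen atoms. The other is an alkyne with the carbon atoms C1 and C2; the methylene carbon C7 is attached to C2, and B3 is attached to C7. B3 is the boron atom of a five-membered ring that also holds two oxygen atoms and two carbon atoms. On the right-hand side of each reaction stands one molecule, an allene with C1, C2 and C7 as its three carbon atoms, in which a chain through C6 and O9 joins C1 to the boron ring. Two bonds are new on this side: C1-C6 and B3-O9. One bond is gone: C7-B3. Among the bonds drawn on both sides, O9-C6 drops to a single bond, C1-C2 is a double bond in place of a triple bond, and C2-C7 rises to a double bond. The group is bonded directly to C1 on both sides of both reactions, so it sits on an atom whose bonds change. In the 2-furyl member its point of attachment is the ring carbon next to the ring oxygen; in the pentafluorophenyl member it is the one ring carbon that bears no fluorine.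

Structures are not part of the comparison: reactants and products are those of B3LYP-D3(BJ)/def2-SVP, and so are the harmonic frequencies; for both members the reaction energy is taken between the separate, relaxed molecules of the two sides, right-hand side less left-hand side; the four reaction energies are computed at B3LYP-D3(BJ)/def2-SVP for the gas phase; a difference of 1.0 kcal/mol or less is too close to call; above that, the lower reaction energy is the more negative or less positive one; in the free energies the temperature is 298.15 K and each molecule is an ideal gas at 1 atm; a product that is one molecule has less free motion than the two reactants had, and only the free energy counts that loss of entropy.

The reaction energies in electronic energy are -49.7 kcal/mol (the 2-furyl member) and -48.7 kcal/mol (the pentafluorophenyl member): too close to call, the difference being 1.0 kcal/mol.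

In free energy, -32.1 kcal/mol is computed as the reaction energy of the 2-furyl member, -30.7 kcal/mol as that of the pentafluorophenyl member; the two differ by 1.4 kcal/mol, with the 2-furyl member the lower.

The pentafluorophenyl member's reaction energy less the 2-furyl member's equals the energy of an exchange on paper, in which the pentafluorophenyl member's reaction runs forwards and the 2-furyl member's backwards.

From electronic energy to free energy, +17.6 kcal/mol is the shift of the 2-furyl member's reaction energy and +18.0 kcal/mol that of the pentafluorophenyl member's; that takes the difference from +1.0 kcal/mol to +1.4 kcal/mol: a change of 0.4 kcal/mol.

The count for this class covers 37 pairs built from 41 reactions: the median shift of a reaction energy is 16.4 kcal/mol in size, the median change of a difference 1.0 kcal/mol; eight in ten differences change by 1.3 kcal/mol or less; 26 pairs can be ranked in electronic energy, and in free energy the ranking is unchanged in 23, reversed in none and lost, as too close, in 3; the pairs counted for the class include this pair.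

For a pair of the class that was not counted, take the difference in free energy to be its value in electronic energy: within 1.3 kcal/mol of that value eight times out of ten; the ranking is kept in 23 of 26 ranked pairs; one reaction energy alone shifts by 16.4 kcal/mol in the median, at least double the 1.0 kcal/mol of a difference; the 1.3 kcal/mol reflects how the differences scatter, not how accurate the harmonic treatment is.

This pair: a change of 0.4 kcal/mol in the difference, within the 1.3 kcal/mol that covers eight pairs in ten; the call is too close in electronic energy; in free energy the lower reaction energy belongs to the 2-furyl member.

How often such an estimate holds was counted on some computed cases of the class; for further cases it may hold less often.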